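What happens to the bonds in this step: `CC(C)(C)O[C@:6](Oc1ccccc1)([N@H+:5](CC(=O)Nc1cc2ccccc2oc1=O)Cc1cccnc1)[O-:3].[nH:4]1cccc[c:8]1=[O:2]>>O([C@@:6]([N:5](CC(Nc1cc2c(cccc2)oc1=O)=O)Cc1cnccc1)([OH:3])OC(C)(C)C)c1ccccc1.c1cc[c:8]([n:4]c1)[OH:2]`?

Let us begin with the groups around the reacting atoms. C6 carries four groups: a tert-butoxy oxygen, a phenoxy oxygen, O3 with a formal negative charge, and N5 with a formal positive charge. Besides C6, N5 holds H5, a pyridylmethyl group and a methylene group bearing an amide. In the pyridone, N4 holds H4, and C8, the ring neighbour of N4, holds O2 as a carbonyl oxygen.

The drawing shows a proton relay via 2-pyridone that turns a zwitterionic tetrahedral adduct into the neutral form.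

Two bonds have to form, O3-H4 and H5-O2, and two have to break, N5-H5 and N4-H4. In the products, the former H4 is bonded to O3, the former H5 is bonded to O2, and neither N4 nor N5 carries a hydrogen.

That leaves open questions about the saddle point between these two pictures. Is H4 nearer to N4 or to O3? Is H5 nearer to N5 or to O2?

Compare the lengths, taking the reactant side for reference: the computation shows N4-H4 measuring 1.04 Å at the start of the path and N5-H5 measuring 1.05 Å at the start of the path. Around H4, the saddle point shows N4-H4 measuring 1.14 Å at the saddle point and O3-H4 measuring 1.38 Å at the saddle point. Around H5, the same structure has N5-H5 at 1.40 Å at the saddle point and H5-O2 measuring 1.13 Å in the transition state. On the product side, the new bonds appear with O3-H4 at 1.00 Å in the path's last minimum and H5-O2 measuring 0.99 Å at the path's end.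

How far have the bonds changed at the saddle point? A word on the measure: the bond orders are Wiberg values, computed with GFN2-xTB. The two breaking bonds appear with N4-H4 with a bond order of 0.62 at the saddle point and N5-H5 with a bond order of 0.32. The two forming bonds appear with O3-H4 with a bond order of 0.27 and H5-O2 with a bond order of 0.55. Beside these four stand the carbon-oxygen bonds at the two oxygens that receive a hydrogen, with C6-O3 with a bond order of 1.20 and O2-C8 with a bond order of 1.29.

How high is the saddle point?

The origin of structures and energies is a neural network potential, OrbMol v2.

For the energies, the zero is the reactant-side minimum, in gas-phase free energy (298 K and 1 atm, low modes after Grimme), unless noted; at the reactant end the molecules form one complex.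

This step has a 3.1 kcal/mol barrier. The path began from one starting conformer.

And where does the step finish? The two sides are separated by a reaction energy of -0.6 kcal/mol from the first minimum to the last, with the products together as one complex. The potential stands in for ωB97M-V/def2-TZVPD. One shift fitted to DFT on related steps lowered the energy of the saddle point by three tenths of a kcal/mol.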